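On seeing `Cl[C:7]#[N+:6][N-:5]c1ccccc1.CO[C:9]#[CH:8]>>CO[c:9]1[c:7](Cl)[n:6][n:5](-c2ccccc2)[cH:8]1`, the forecaster thought of the chlorine-bearing chain as the acceptor and of the methoxy-bearing alkyne as the donor. The step drawn here, read from left to right, is a 1,3-dipolar cycloaddition of a nitrile imine to an alkyne. Partner A is `Cl[C:7]#[N+:6][N-:5]c1ccccc1`, which bears N5, N6 and C7, and partner B is `[CH:8]#[C:9]OC`, which bears C8 and C9.

What does the drawing hold? In partner A, C7 carries the chlorine and N5 carries the phenyl group, with N6 between them. C7 and N6 are drawn with a triple bond, N6 with the plus charge and N5 with the minus charge. In partner B, C9 carries the methoxy group, C8 carries a hydrogen, and the two carbons share a triple bond. Two new bonds form, C7-C9 and N5-C8. The product `CO[c:9]1[cH:8][n:5](-c2ccccc2)[n:6][c:7]1Cl` holds a five-membered ring, with the phenyl group still on N5 and the chlorine still on C7.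

How high should the climb be? The forecaster reasoned that the chlorine would make partner A poorer in electrons. It reasoned that the occupied orbital of the alkyne would have its density mainly on C8. It thought that the empty orbital of the dipole would have its largest lobe on C7. Pairing C7 with C9 and N5 with C8 should therefore leave the strongest orbital interaction unused. The forecaster expected a barrier above that of a better matched pair of partners.

And the lengths of the two new bonds? The forecaster reasoned that C7-C9 would bring the chlorine and the methoxy group near each other. It reasoned that C7 and C9 would be the electron-poorer ends of their partners. C7-C9 should therefore be the longer of the two bonds at the saddle point. N5-C8 should be somewhat shorter, since it would join the anionic nitrogen to the open terminal carbon.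

What should the transition state look like? The forecaster pictured a ring still open and an alkyne still close to straight. It concluded that the transition state would sit centrally between reactants and product.

What does the calculation say about the climb? Here the level is ωB97M-V/def2-TZVP//B3LYP-D3(BJ)/def2-SVP in the gas phase, energies are told in electronic energy with zero-point energy and a barrier is measured from the complex of the two partners, save where something else is named. The path has a single stage. Its saddle point carries a single imaginary frequency of 257i cm-1. The cost of reaching that saddle point splits into deformation and attraction: the 6.5 kcal/mol of electronic energy to distort partner A, the 4.2 kcal/mol of electronic energy to distort partner B and the electronic interaction energy of -8.1 kcal/mol between them add up to the barrier of 2.6 kcal/mol in electronic energy above the separated molecules at B3LYP-D3(BJ)/def2-SVP in the gas phase. The step as a whole then shows a 9.7 kcal/mol barrier in electronic energy with zero-point energy above the complex of the two partners at ωB97M-V/def2-TZVP//B3LYP-D3(BJ)/def2-SVP in the gas phase. The blind forecast of 15.0 kcal/mol for the barrier in electronic energy with zero-point energy above the complex of the two partners at ωB97M-V/def2-TZVP//B3LYP-D3(BJ)/def2-SVP in the gas phase proved 5.3 kcal/mol too high. Beyond the saddle point comes a reaction energy that comes to -110.7 kcal/mol in electronic energy with zero-point energy between the minima at the two ends of the path at ωB97M-V/def2-TZVP//B3LYP-D3(BJ)/def2-SVP in the gas phase.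

Where do the new bonds stand at the saddle point? The optimised structure has C7-C9 measuring 2.34 Å at the transition state. The forecast of 2.30 Å for C7-C9 proved 0.04 Å too short, which counts as a hit. The other new bond appears with N5-C8 measuring 2.62 Å. The forecast of 2.22 Å for N5-C8 proved 0.40 Å too short. The guess that C7-C9 would be longer than N5-C8 at the saddle point does not hold. For scale, the finished ring carries C7-C9 measuring 1.43 Å at the product end of the path and N5-C8 measuring 1.38 Å.

The bond orders are of Wiberg's kind, in the IAO basis and the charges are IAO charges, at B3LYP-D3(BJ)/def2-SVP. How far have the bonds come by the saddle point? The two new bonds stand at a bond order of 0.18 for C7-C9 at the transition state and a bond order of 0.13 for N5-C8. The bonds already present in the partners stand at a bond order of 1.44 for N6-N5, a bond order of 2.01 for C7-N6 and a bond order of 2.57 for C9-C8. C7-C9 has made 15% of its change in bond order, and N5-C8 has made 11% of its change in bond order. The two forming bonds have made 13% of their change in bond order on average. In the motion across the saddle point, C7-C9 makes up 77% of the stretching of the two forming bonds in the imaginary mode, and N5-C8 makes up 23% of the stretching of the two forming bonds in the imaginary mode. The balance between the new bonds comes to a synchronicity of 0.84 at the transition state. At the transition state, C7-C9 and N5-C8 are about equally far along. The blind forecast that the transition state would be central does not hold: the transition state is early.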